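Let us put the first member on the board: `O=[N+]([O-])c1ccc([C:9]([O:5][CH2:3][CH:7]=[CH2:8])=[CH2:6])cc1>>O=[N+]([O-])c1ccc([C:9](=[O:5])[CH2:6][CH2:8][CH:7]=[CH2:3])cc1`. O5 carries the allyl chain C3, C7, C8, with its double bond at C7-C8. O5 also sits on C9, and C9 carries the methylene carbon C6, doubly bonded, and a 4-nitrophenyl ring. C6-C8 forms and O5-C3 breaks, while C9-O5 and C3-C7 rise to double bonds and C6-C9 and C7-C8 drop to single bonds. The reacting atoms C3, O5, C9, C6, C8 and C7 make up a ring of six atoms. The second member is `[CH2:8]=[CH:7][CH2:3][O:5][C:9](=[CH2:6])Oc1ccccc1`, with a phenoxy group on C9 in place of the 4-nitrophenyl ring. That group is the one change. C9 is in neither the bond that forms nor the bond that breaks; it stands next to C6 and next to O5.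

From these structures the forecaster reasoned that the phenoxy group would donate lone-pair density toward C9. It expected that donation to stabilize the positive character building on C9 as O5-C3 stretched. The forecaster expected the 4-nitrophenyl ring to do little for that charge, with its nitro group pulling density out of the ring. The forecaster argued that the ester product would be more stabilized than the ketone. The forecaster concluded that the phenoxy member would have the lower barrier, and that the gap would be a clear one.

Unless something else is named, barriers are counted from the reactant at its lowest located minimum and given in electronic energy, in the gas phase, at ωB97M-V/def2-TZVP//B3LYP-D3(BJ)/def2-SVP. On the direction of the effect, the blind forecast that the phenoxy member would have the lower barrier holds: the barrier in electronic energy above the reactant at its lowest located minimum at ωB97M-V/def2-TZVP//B3LYP-D3(BJ)/def2-SVP in the gas phase for the phenoxy member, 24.6 kcal/mol, is lower than that for the 4-nitrophenyl member, 29.4 kcal/mol. The blind forecast of 3.0 kcal/mol for the gap by which the phenoxy member would lie below the other, both barriers taken in electronic energy above the reactant at its lowest located minimum at ωB97M-V/def2-TZVP//B3LYP-D3(BJ)/def2-SVP in the gas phase, came out 1.8 kcal/mol too small, which counts as a hit. In the calculation, with the group on C9 changed from the 4-nitrophenyl ring to the phenoxy group, the barrier in electronic energy above the reactant at its lowest located minimum at ωB97M-V/def2-TZVP//B3LYP-D3(BJ)/def2-SVP in the gas phase of the phenoxy member lies 4.8 kcal/mol below that of the 4-nitrophenyl member. The level that supplies the geometries has its own barriers, and there the barrier in electronic energy above the reactant at its lowest located minimum at B3LYP-D3(BJ)/def2-SVP in the gas phase for the phenoxy member, 19.6 kcal/mol, is lower than that for the 4-nitrophenyl member, 24.2 kcal/mol.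

Now we put the two saddle points side by side, one bond at a time. Bond orders are Wiberg bond orders in the IAO basis, at B3LYP-D3(BJ)/def2-SVP. C6 stands next to C9, and the bond we ask about now is C6-C8. In the optimised structures, C6-C8 at the transition state of the 4-nitrophenyl member, 2.30 Å, is shorter than that bond at the transition state of the phenoxy member, 2.46 Å. As for bond order, the share of its change in bond order that C6-C8 has made at the transition state of the phenoxy member, 27%, is smaller than that at the transition state of the 4-nitrophenyl member, 33%. We then go across the ring to O5-C3, and the two members are about the same in the O5-C3 distance and the share of its change in bond order that O5-C3 has made, all at the transition state. Inside the phenoxy member, at the transition state of the phenoxy member, O5-C3 is further along than C6-C8.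

Where does each path end? The products are the ketone `C=CCCC(=O)c1ccc([N+](=O)[O-])cc1` and the ester `C=CCCC(=O)Oc1ccccc1`, and the reaction energy in electronic energy between the reactant and the product, each at its lowest located minimum at ωB97M-V/def2-TZVP//B3LYP-D3(BJ)/def2-SVP in the gas phase for the 4-nitrophenyl member, -19.7 kcal/mol, is higher than that for the phenoxy member, -33.5 kcal/mol.

Does the C6-C8 distance at the transition state go along with the barrier in this pair?

In this pair the lower barrier in electronic energy above the reactant at its lowest located minimum at ωB97M-V/def2-TZVP//B3LYP-D3(BJ)/def2-SVP in the gas phase goes with the longer C6-C8 distance at the transition state.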